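`C[C:6]1(C)[S:3][CH:5]=[CH:8][CH:9]=[C:2]1C=O`

Let us start with what sits on the board. C6 is the saturated ring carbon: it carries two methyl groups and is bonded to S3 and to C2. Next to it, C2 carries the aldehyde group and a double bond to C9, and the ring runs on through C8 and C5 back to S3. Here is the step we want to think through: `C[C:6]1(C)[S:3][CH:5]=[CH:8][CH:9]=[C:2]1C=O>>C[C:6](C)=[C:2](C=O)/[CH:9]=[CH:8]\[CH:5]=[S:3]`. The step drawn here, read from left to right, is a six-electron ring opening of a 2H-thiopyran, in which the bond from sulfur to the saturated ring carbon breaks, to an open-chain thiocarbonyl compound with a cis middle double bond.

Reading across the arrow, S3-C6 breaks. S3-C5 rises to a double bond, C6-C2 rises to a double bond, C9-C8 rises to a double bond, C2-C9 drops to a single bond and C8-C5 drops to a single bond.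

What should this cost, judging from the structures alone? The forecaster reasoned that the two methyl groups on C6 would make S3-C6 a long and weak tertiary bond. It argued that the aldehyde group on C2 would polarise that bond and ease the transition state. The forecaster expected the methyl groups to end up on an alkene conjugated to the aldehyde group, and that alkene should stabilise the open form. The carbon-sulfur double bond of the product should be intrinsically weak, and the forecaster thought that conjugation would offset this only in part. It concluded that the reaction energy would be uphill, with the open chain above the ring. The forecaster expected a barrier helped by the tertiary carbon and the conjugating substituents.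

Now we turn to the calculation, and to what one barrier number means here. The setting, unless another is named: electronic energy, ωB97M-V/def2-TZVP//B3LYP-D3(BJ)/def2-SVP, the gas phase, with a barrier measured from the reactant at its lowest located minimum. For the saddle point of this opening, the calculation gives a 30.5 kcal/mol barrier above the reactant at its lowest located minimum, in electronic energy at ωB97M-V/def2-TZVP//B3LYP-D3(BJ)/def2-SVP in the gas phase. The blind forecast of 27.0 kcal/mol for the barrier in electronic energy above the reactant at its lowest located minimum at ωB97M-V/def2-TZVP//B3LYP-D3(BJ)/def2-SVP in the gas phase came out 3.5 kcal/mol too low.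

The same saddle point can carry other numbers. We keep the geometries and change only the method used for the energy. The barrier in electronic energy above the reactant at its lowest located minimum in the gas phase, always with the saddle point and the minima on both sides as optimised at B3LYP-D3(BJ)/def2-SVP, comes to 24.4 kcal/mol at B3LYP-D3(BJ)/def2-SVP, 23.8 kcal/mol at B3LYP-D3(BJ)/6-31G(d), 30.0 kcal/mol at PBE0-D3(BJ)/def2-TZVP, 29.4 kcal/mol at ωB97X-D/def2-TZVP and 30.5 kcal/mol at ωB97M-V/def2-TZVP. We take the level of the geometries as our reference and walk through the others one at a time. Set against B3LYP-D3(BJ)/def2-SVP, B3LYP-D3(BJ)/6-31G(d)//B3LYP-D3(BJ)/def2-SVP moves the barrier, counted from the reactant at its lowest located minimum, by 0.6 kcal/mol: the two values count as about the same; both barriers are in electronic energy in the gas phase. The second comparison runs the same way: set against B3LYP-D3(BJ)/def2-SVP, PBE0-D3(BJ)/def2-TZVP//B3LYP-D3(BJ)/def2-SVP raises the barrier, counted from the reactant at its lowest located minimum, by 5.6 kcal/mol; both barriers are in electronic energy in the gas phase. A third comparison remains: set against B3LYP-D3(BJ)/def2-SVP, ωB97X-D/def2-TZVP//B3LYP-D3(BJ)/def2-SVP raises the barrier, counted from the reactant at its lowest located minimum, by 5.0 kcal/mol; both barriers are in electronic energy in the gas phase.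

Where does the step lead? The step ends at a 27.8 kcal/mol reaction energy between the minima at the two ends of the path, in electronic energy at ωB97M-V/def2-TZVP//B3LYP-D3(BJ)/def2-SVP in the gas phase. The geometry's level gives a 23.4 kcal/mol reaction energy between the minima at the two ends of the path, in electronic energy at B3LYP-D3(BJ)/def2-SVP in the gas phase. We also have a 23.6 kcal/mol reaction energy between the reactant and the product, each at its lowest located minimum, in electronic energy at ωB97M-V/def2-TZVP//B3LYP-D3(BJ)/def2-SVP in the gas phase. The blind forecast of 9.0 kcal/mol for the reaction energy in electronic energy between the reactant and the product, each at its lowest located minimum at ωB97M-V/def2-TZVP//B3LYP-D3(BJ)/def2-SVP in the gas phase came out 14.6 kcal/mol too low.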